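The trifluoroacetyl member: `C[C:8]1(C)[CH:3]=[CH:4][CH:9]=[C:5](C(=O)C(F)(F)F)[S:7]1>>C[C:8](C)=[CH:3]/[CH:4]=[CH:9]\[C:5](C(=O)C(F)(F)F)=[S:7]`

The ethoxy member: `CCO[C:5]1=[CH:9][CH:4]=[CH:3][C:8](C)(C)[S:7]1>>CCO[C:5](/[CH:9]=[CH:4]\[CH:3]=[C:8](C)C)=[S:7]`

Each of the two reactions drawn here, read from left to right, is a six-electron ring opening of a 2H-thiopyran, in which the bond from sulfur to the saturated ring carbon breaks, to an open-chain thiocarbonyl compound with a cis middle double bond.

One group is changed between the two structures: C5 carries a trifluoroacetyl group in the trifluoroacetyl member and an ethoxy group in the ethoxy member. In the trifluoroacetyl member a ketone carbonyl is bonded straight to C5, and its other side holds a carbon with three fluorines; in the ethoxy member an oxygen is bonded to C5 and carries the ethyl chain. Each reactant is a six-membered ring with one sulfur in it. Going round the ring, S7 is bonded to C8, which bears two methyl groups; then come C3, C4, C9 and C5, and C5 closes the ring back to S7. C3-C4 and C9-C5 are drawn as the ring's double bonds. In both members S7-C8 breaks and the ring opens; no new bond forms between atoms that were apart. C8-C3, C4-C9 and S7-C5 each rise to a double bond, while C3-C4 and C9-C5 each drop to a single bond. The changed group sits on C5, an end of S7-C5 and next to S7, which is one end of the breaking bond. The trifluoroacetyl member ends as an open-chain thioketone, its carbon-sulfur double bond beside the ketone carbonyl; the ethoxy member ends as an open chain with the ethoxy oxygen on the thiocarbonyl carbon. Each chain finishes at C8, double-bonded to C3 and carrying its two methyl groups.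

The numbers compared are barriers at B3LYP-D3(BJ)/def2-SVP in the gas phase; both kinds of energy are asked on one set of geometries, optimised at B3LYP-D3(BJ)/def2-SVP, with the harmonic frequencies from there; which barrier is the lower is said only for gaps over 1.0 kcal/mol; either member's barrier starts from the reactant at its lowest located minimum; a free energy here means 298.15 K and an ideal gas at 1 atm for every molecule.

For the trifluoroacetyl member the barrier in electronic energy is 25.5 kcal/mol, for the ethoxy member it is 16.4 kcal/mol; the gap is 9.1 kcal/mol, and the lower barrier is the ethoxy member's.

In free energy the calculation gives 23.7 kcal/mol for the trifluoroacetyl member and 15.3 kcal/mol for the ethoxy member; between the two lies a gap of 8.4 kcal/mol, the ethoxy member being the lower.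

The change from electronic energy to free energy moves the trifluoroacetyl member's barrier by -1.8 kcal/mol and the ethoxy member's by -1.1 kcal/mol; the gap between the two, counted as the ethoxy member's barrier less the trifluoroacetyl member's, changes from -9.1 kcal/mol to -8.4 kcal/mol, by 0.7 kcal/mol.

Taking the counted pairs of the class together, 263 pairs of 242 reactions, a barrier's move has a median size of 1.6 kcal/mol, a gap's move one of 0.2 kcal/mol, and eight of ten gaps move by no more than 0.7 kcal/mol; among the 160 pairs with a called gap in electronic energy the order is the same in free energy for 150, the other way round for none and too close to call for 10; this pair is one of those counted.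

As for a further pair of this class, the gap in electronic energy stands for the gap in free energy, give or take 0.7 kcal/mol in eight cases of ten; a single barrier is another matter: its median move, 1.6 kcal/mol, is at least twice the gap's, 0.2 kcal/mol; these numbers are on the change of the kind of energy alone, not on how true the harmonic treatment is.

The gap of this pair moves by 0.7 kcal/mol, which lies within the 0.7 kcal/mol of eight in ten; the order of the two holds, with the ethoxy member the lower in electronic energy as in free energy.

How often such an estimate holds was counted on some computed cases of the class; for further cases it may hold less often.

B3LYP-D3(BJ)/def2-SVP puts the electronic barriers too low: on the same geometries ωB97M-V/def2-TZVP gives 32.9 kcal/mol for the trifluoroacetyl member and 25.4 kcal/mol for the ethoxy member.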